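The first thing the eye meets in `[H]/N=[C:9](/C(N)=O)[C:4](=[O:5])[NH:7]C>>[O+:5]#[C-:4].[H]/N=[C:9](/C(N)=O)[NH:7]C` is a carbonyl carbon, C4, that ends up bound to O5 alone. C4 has three neighbours in the reactant, namely C9, O5 and N7, and one neighbour in the product. N7 carries one hydrogen and the methyl group. C9 carries the imine nitrogen and the primary carboxamide group, and both stay on C9 on the two sides of the arrow. Among the bonds that change, N7-C9 forms, while C4-C9 and N7-C4 break.

The forecaster reasoned that all of this would happen in one motion, with carbon monoxide leaving as N7 swings across to C9. The forecaster pictured a three-membered arrangement of C4, C9 and N7 at the transition state, with N7 bridging the two carbons. It reasoned that the lone pair on N7 could start bonding to C9 while N7 still clung to C4. The imine pi bond was expected to bend away and take up the incoming electron density. The forecaster judged that the sacrifice of the amide conjugation, the loss of the bond between the two carbons and the bridged geometry would each cost energy. The forecaster reasoned that nothing around the fragments would protonate or support them, and that the barrier would carry all of these costs. The forecaster thought the overall energy balance would not be punishing, since carbon monoxide should leave as a stable fragment and the product should be well conjugated. The transition state should therefore lie roughly midway along the path. At that midpoint, both N7-C4 and N7-C9 should be stretched beyond normal single bonds. The forecaster expected N7-C4 to be the longer of the two.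

Three questions arise from the structures: how high the barrier is, how long the changing bonds are at the saddle point, and where on the path that point lies. The energies come up for answer here, and the level is M06-2X/def2-TZVP//B3LYP-D3(BJ)/def2-SVP in the gas phase and the energies are given in electronic energy, unless something else is named; a barrier is counted from the minimum at the reactant end of the path. For the step as a whole the calculation gives an 8.4 kcal/mol reaction energy in electronic energy between the minima at the two ends of the path at M06-2X/def2-TZVP//B3LYP-D3(BJ)/def2-SVP in the gas phase. The path to the saddle point carries a barrier of 75.1 kcal/mol in electronic energy above the minimum at the reactant end of the path at M06-2X/def2-TZVP//B3LYP-D3(BJ)/def2-SVP in the gas phase. The blind forecast of 52.0 kcal/mol for the barrier in electronic energy above the minimum at the reactant end of the path at M06-2X/def2-TZVP//B3LYP-D3(BJ)/def2-SVP in the gas phase lies 23.1 kcal/mol under the calculated value.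

Next come the distances. For the carbon-nitrogen bond that breaks, the optimised structures have N7-C4 measuring 1.35 Å at the reactant end of the path and N7-C4 measuring 1.81 Å at the transition state. The forecast of 1.95 Å for N7-C4 is 0.14 Å longer than the calculated value and counts as a hit. On the forming side, the path ends with N7-C9 measuring 1.36 Å at the product end of the path, and the saddle point has N7-C9 measuring 1.63 Å at the transition state. The forecast of 1.85 Å for N7-C9 is 0.22 Å longer than the calculated value. The bond joining the two carbons has C4-C9 measuring 1.53 Å at the reactant end of the path and C4-C9 measuring 1.54 Å at the transition state.

How far has each bond come? Bond orders are Wiberg bond orders in the IAO basis and charges are IAO charges, at B3LYP-D3(BJ)/def2-SVP. The saddle point shows an N7-C4 bond order of 0.51 at the transition state, an N7-C9 bond order of 0.68 and a C4-C9 bond order of 0.83. The carbon-oxygen bond of the departing fragment has a C4-O5 bond order of 2.12. The charges come in pairs. The carbonyl carbon carries 0.39 e on C4 at the reactant end of the path and 0.40 e on C4 at the transition state. The imine carbon carries 0.09 e on C9 at the reactant end of the path and 0.17 e on C9 at the transition state. The amide nitrogen carries -0.31 e on N7 at the reactant end of the path and -0.33 e on N7 at the transition state.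

In terms of progress, N7-C4 stands at 59% of its change in bond order, and N7-C9 stands at 55% of its change in bond order. C4-C9 stands at 10% of its change in bond order. As for the sequence, along the path N7-C4 changes before C4-C9, and along the path C4-C9 lags behind N7-C9. In the calculation the path has a single stage, with a synchronicity of 0.62 at the transition state. On average the three forming and breaking bonds stand at 42% of their change in bond order at the transition state. The blind forecast that the transition state would be central holds: the saddle point is central.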